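`[CoH:4]<-1(<-[C-]#[O+])(<-[P:1](C)(c2ccccc2)C)(<-[CH2:3]=[CH:2]1Cn1c(n2c(C)ncc2cn1)=S)<-[C-:6]#[O+]`

On both sides of the step the same fused ring system hangs from the chain: an imidazole joined to a triazine, the triazine carrying a thione and the imidazole a methyl group, with a methylene tying a ring nitrogen to C2. That ring system stays untouched throughout, as do the phenyl ring and the methyl groups on P1. P1 stays bonded to Co4, and both carbonyl groups, C6 among them, stay on the metal as well. Here is the whole step: `[CoH:4]<-1(<-[C-]#[O+])(<-[P:1](C)(c2ccccc2)C)(<-[CH2:3]=[CH:2]1Cn1c(n2c(C)ncc2cn1)=S)<-[C-:6]#[O+]>>[Co:4](<-[P:1](C)(c1ccccc1)C)(<-[C-:6]#[O+])(<-[C-]#[O+])[CH2:3][CH2:2]Cn1c(n2c(cn1)cnc2C)=S`.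

What happens here is a hydride shift from cobalt to the inner carbon of a bound alkene. Read the left side first. The ligands of Co4 at the start include dimethylphenylphosphine and two carbon monoxide ligands. Besides these, Co4 carries H4 and the alkene C2-C3, in which C2 bears the methylene and C3 is the terminal carbon. On the right side C3 is bonded to Co4 as an alkyl carbon, and the chain runs from C3 through C2 to the ring system.

The drawing leaves some things open. How does the alkene lie on the metal, and does it keep that lie on the way up? Where does P1 stand relative to H4? Does the metal let go of H4 and C2 entirely? Which spin state do these points take?

Energies and coordinates are those of the neural network potential OrbMol v2; OrbMol v2 aims to copy ωB97M-V/def2-TZVPD, and a small network taught at that level on like steps corrected energies and geometries alike. Now the shape, point by point. At the start the alkene lies across the line from Co4 to H4, and at the saddle point it is still partly turned. At the start P1 stands opposite H4 on Co4, and at the end it still stands opposite H4. All three points were treated with paired spins, as a singlet. Co4-H4 passes from 1.46 Å through 1.49 Å at the saddle to 1.62 Å, and at the saddle point C2-H4 is 1.62 Å, after the step 1.23 Å. At the saddle point Co4-C2 reads 2.11 Å; it is 2.07 Å before the step and 2.13 Å after the step. Though it is not drawn, at the end H4 and C2 are still held by Co4, an agostic contact. C2-H4 forms while Co4-H4 and Co4-C2 turn into an agostic contact. Co4-C3 moves from 2.06 Å in the transition state to 1.97 Å after the step, and C2-C3 passes from 1.40 Å through 1.41 Å in the transition structure to 1.47 Å. Co4-P1 is 2.17 Å at the saddle point, against 2.24 Å before the step and 2.13 Å after the step, and Co4-C6 runs from 1.77 Å through 1.80 Å at the saddle to 1.81 Å.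

Now the energies. Barriers count from the starting minimum, as gas-phase electronic energy. This step has a barrier that comes to 9.1 kcal/mol. A single starting conformer lies behind the barrier. The second minimum sits 5.7 kcal/mol above the first. Zero-point energy is missing from the electronic energies, and a hydrogen moves in this step. This is a single step of the cycle, from a complex treated as formed. Forms with the ligands rearranged were not computed, and no other reactive group of the molecule was examined. The calculation did not choose which carbon ends on cobalt; the drawing set it.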